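Notes to self on the ring closure of `C[C:9]([CH:4]=[C:1]=O)=[C:7](C)C` to `C[C:9]12[C:1](=O)[CH:4]1[C:7]2(C)C`. Two bonds have to be made here: C9-C1 forms and C7-C4 forms. Nothing is broken outright in the drawn structures. What pays for the two new bonds is the pi system: C9-C7 drops to a single bond, and C4-C1 drops to a single bond as well. The carbonyl oxygen stays double-bonded to C1 throughout, and all three methyl groups stay where they are, one on C9 and two on C7.

Reading the product: C9, C1 and C4 make one three-membered ring, C9, C4 and C7 make a second one, and the two share the C9-C4 edge. So an open chain turns into a bicycle made of two fused cyclopropanes, one of them carrying the ketone. At the saddle point the reacting atoms form a ring of four atoms.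

The questions I want answered for later. How high is the climb from the reactant minimum to this saddle point? Where does the product minimum lie against the reactant minimum? And how much do these numbers move when the same stationary points are re-evaluated with other functionals?

Convention before any number: energies are given in electronic energy at B3LYP-D3(BJ)/def2-SVP in the gas phase, unless something else is named, and a barrier is counted from the minimum at the reactant end of the path.

For the geometry's own level the calculation gives a barrier of 59.0 kcal/mol in electronic energy above the minimum at the reactant end of the path at B3LYP-D3(BJ)/def2-SVP in the gas phase. Across the path it gives a reaction energy of 22.1 kcal/mol in electronic energy between the minima at the two ends of the path at B3LYP-D3(BJ)/def2-SVP in the gas phase.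

Now the dispersion term, with functional and basis set kept. Switching it off, the calculation gives a barrier of 59.5 kcal/mol in electronic energy above the minimum at the reactant end of the path at B3LYP/def2-SVP//B3LYP-D3(BJ)/def2-SVP in the gas phase. As for the correction itself, at B3LYP-D3(BJ)/def2-SVP, in electronic energy, the D3(BJ) dispersion term moves the barrier, counted from the minimum at the reactant end of the path, by 0.5 kcal/mol, which counts as about the same. The matching end-to-end value is a reaction energy of 21.9 kcal/mol in electronic energy between the minima at the two ends of the path at B3LYP/def2-SVP//B3LYP-D3(BJ)/def2-SVP in the gas phase.

Next functional, as a single point. The calculation gives a barrier of 58.0 kcal/mol in electronic energy above the minimum at the reactant end of the path at M06-2X/def2-TZVP//B3LYP-D3(BJ)/def2-SVP in the gas phase. Against the home value, going from B3LYP-D3(BJ)/def2-SVP to M06-2X/def2-TZVP//B3LYP-D3(BJ)/def2-SVP, in electronic energy in the gas phase, moves the barrier, counted from the minimum at the reactant end of the path, by 1.0 kcal/mol, which counts as about the same. Between the ends it gives a reaction energy of 17.7 kcal/mol in electronic energy between the minima at the two ends of the path at M06-2X/def2-TZVP//B3LYP-D3(BJ)/def2-SVP in the gas phase.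

The remaining functional, again as a single point. Here the calculation gives a barrier of 58.7 kcal/mol in electronic energy above the minimum at the reactant end of the path at ωB97M-V/def2-TZVP//B3LYP-D3(BJ)/def2-SVP in the gas phase, and between the ends a reaction energy of 18.7 kcal/mol in electronic energy between the minima at the two ends of the path at ωB97M-V/def2-TZVP//B3LYP-D3(BJ)/def2-SVP in the gas phase. For the comparison with the home value, going from B3LYP-D3(BJ)/def2-SVP to ωB97M-V/def2-TZVP//B3LYP-D3(BJ)/def2-SVP, in electronic energy in the gas phase, moves the barrier, counted from the minimum at the reactant end of the path, by 0.3 kcal/mol, which counts as about the same.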